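`O=C1CC[N+:2](=[CH2:1])[N-:3]1.CN(C)C(=O)[CH:6]=[CH2:7]>>CN(C)C(=O)[C@H:6]1[N:3]2C(=O)CC[N:2]2[CH2:1][CH2:7]1`

`O=C1CC[N+:2](=[CH2:1])[N-:3]1.COB(OC)[CH:6]=[CH2:7]>>COB(OC)[C@H:6]1[N:3]2C(=O)CC[N:2]2[CH2:1][CH2:7]1`

One class holds both reactions shown: taken from left to right as drawn, either one is a 1,3-dipolar cycloaddition of an azomethine imine to an alkene.

Common to the dimethylcarbamoyl member and the dimethoxyboryl member is the azomethine imine on the left-hand side, a five-membered ring with one carbonyl group in it. In that ring N2 carries the positive charge and a double bond to the methylene carbon C1; N3 carries the negative charge and is bonded to N2 and to the carbonyl carbon. Its partner on the left is an alkene, with C7 as the unsubstituted end and C6 as the end bearing the group. The right-hand side of each member is one molecule with two fused five-membered rings. These rings share N2 and N3, and the ring absent from the left-hand side runs through C1, C7 and C6. Two bonds form: C1-C7 and N3-C6. C1-N2 drops to a single bond, and C7-C6 drops to a single bond. The formal charges on N2 and N3 are gone. The one changed group is dimethylcarbamoyl in the dimethylcarbamoyl member, attached through its carbonyl carbon, and dimethoxyboryl in the dimethoxyboryl member, attached through boron. On the left-hand side it stands on the alkene carbon C6; on the right-hand side it stands on the ring carbon C6, bonded to N3 and C7. On both sides, then, it is directly on an atom whose bonds change.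

Structures are not part of the comparison: reactants and products are those optimised at B3LYP-D3(BJ)/def2-SVP for both levels; two reaction energies within 1.0 kcal/mol of each other are too close to call; otherwise the more negative one is named as the lower; one definition serves both members: right-hand side less left-hand side, taken between the separate, relaxed molecules of the two sides; neither the kind of energy nor the medium changes: each number is an electronic reaction energy in the gas phase.

At M06-2X/def2-TZVP, -44.2 kcal/mol is computed as the reaction energy of the dimethylcarbamoyl member, -42.9 kcal/mol as that of the dimethoxyboryl member: the dimethylcarbamoyl member is lower in reaction energy by 1.3 kcal/mol.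

At ωB97M-V/def2-TZVP the reaction energy of the dimethylcarbamoyl member is -47.4 kcal/mol and that of the dimethoxyboryl member -45.9 kcal/mol; the difference comes to 1.5 kcal/mol, and the lower value belongs to the dimethylcarbamoyl member.

Subtracting the dimethylcarbamoyl member's reaction energy from the dimethoxyboryl member's gives the energy of a formal exchange: the dimethoxyboryl member's reaction forwards, the dimethylcarbamoyl member's backwards.

Putting ωB97M-V/def2-TZVP in place of M06-2X/def2-TZVP shifts the dimethylcarbamoyl member's reaction energy by -3.2 kcal/mol and the dimethoxyboryl member's by -3.0 kcal/mol: the difference goes from +1.3 kcal/mol to +1.5 kcal/mol, a change of 0.2 kcal/mol.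

From 303 reactions of this class 288 pairs were formed and counted: signs aside, the median is 2.9 kcal/mol for a reaction energy's shift and 0.2 kcal/mol for a difference's change, and 0.5 kcal/mol bounds the change in eight pairs out of ten; ranking is possible at M06-2X/def2-TZVP for 196 pairs: at ωB97M-V/def2-TZVP the ranking comes out the same in 187, opposite in none, too close to call in 9; this pair is one of the pairs counted for the class.

For a pair of the class that was not counted, the difference at ωB97M-V/def2-TZVP can be put equal to the one at M06-2X/def2-TZVP, a rule that is off by 0.5 kcal/mol or less eight times out of ten; the ranking is kept in 187 of 196 ranked pairs; single reaction energies are shifted at least twice as much, 2.9 kcal/mol against 0.2 kcal/mol in the median; whether either level is right in itself, these counts do not say.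

The rule, applied to this pair, misses by 0.2 kcal/mol, within the 0.5 kcal/mol allowed; the ranking is the same both times: the dimethylcarbamoyl member lies lower at M06-2X/def2-TZVP and at ωB97M-V/def2-TZVP.

How often such an estimate holds was counted on some computed cases of the class; for further cases it may hold less often.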